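`[CH2:7]=[O+:4][O-:5].COc1cccc([CH:3]=[CH2:2])c1>>COc1cccc([C@@H:3]2[O:5][O:4][CH2:7][CH2:2]2)c1`

`[CH2:7]=[O+:4][O-:5].C1CC1[CH:3]=[CH2:2]>>C1CC1[C@H:3]1[O:5][O:4][CH2:7][CH2:2]1`

Taken from left to right as drawn, each of the two reactions is a 1,3-dipolar cycloaddition of a carbonyl oxide to an alkene.

Same in both the 3-methoxyphenyl member and the cyclopropyl member: the left-hand side holds two molecules, the carbonyl oxide and a terminal alkene. In the carbonyl oxide, C7 carries two hydrogens and is double-bonded to O4, O4 carries the formal plus charge, and O5 is singly bonded to O4 and carries the formal minus charge. In the alkene, C2 is the methylene end, double-bonded to C3, and C3 carries one hydrogen and the group. The right-hand side is one neutral molecule, with a five-membered ring running C3, O5, O4, C7, C2 and back to C3. Two bonds are new there: C7-C2 forms and O5-C3 forms. C7-O4 drops to a single bond, C2-C3 drops to a single bond, and the two formal charges are gone. Note to self: the one group changed from one member to the other is the group on C3, a 3-methoxyphenyl group in the 3-methoxyphenyl member, a cyclopropyl group in the cyclopropyl member. On the left it stands directly on the alkene carbon C3; on the right it stands on that same atom, now the ring carbon bonded to O5 and C2.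

The four reaction energies are computed at B3LYP-D3(BJ)/def2-SVP for the gas phase; both reaction energies are defined alike: the difference between the separate, relaxed molecules of the two sides, with the left-hand side subtracted; lower means further towards the negative; at 1.0 kcal/mol or less apart, two reaction energies are too close to call; neither kind of energy has structures of its own: structures and harmonic frequencies are those of B3LYP-D3(BJ)/def2-SVP; zero-point correction means adding, for each molecule, the energy that its harmonic vibrations keep at absolute zero.

The 3-methoxyphenyl member has a reaction energy of -66.4 kcal/mol in electronic energy, the cyclopropyl member one of -68.2 kcal/mol; the cyclopropyl member's reaction energy is the lower of the two, by 1.8 kcal/mol.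

Taken in the zero-point-corrected energy, the reaction energy is -61.4 kcal/mol in the 3-methoxyphenyl member's case and -62.7 kcal/mol in the cyclopropyl member's; the two differ by 1.3 kcal/mol, with the cyclopropyl member the lower.

Subtracting the 3-methoxyphenyl member's reaction energy from the cyclopropyl member's gives the energy of a formal exchange: the cyclopropyl member's reaction forwards, the 3-methoxyphenyl member's backwards.

Between electronic energy and the zero-point-corrected energy the shifts in reaction energy are +5.0 kcal/mol for the 3-methoxyphenyl member, +5.5 kcal/mol for the cyclopropyl member; that takes the difference from -1.8 kcal/mol to -1.3 kcal/mol: a change of 0.5 kcal/mol.

For this class the count runs over 196 pairs, which draw on 175 reactions: a reaction energy shifts by 5.2 kcal/mol in the median, a difference by 0.2 kcal/mol (sizes only); eight in ten differences change by 0.4 kcal/mol at most; ranking is possible in electronic energy for 136 pairs: in the zero-point-corrected energy the ranking comes out the same in 130, opposite in none, too close to call in 6; the pairs counted for the class include this pair.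

Given a further pair from this class, the difference in electronic energy serves as the estimate in the zero-point-corrected energy, to within 0.4 kcal/mol eight times out of ten; in 130 of the 136 ranked pairs the lower member stays the same; a difference changes by 0.2 kcal/mol in the median, a reaction energy on its own shifts by 5.2 kcal/mol: at least twice as much; the counts compare one setting with the other and give no verdict on the harmonic treatment.

This pair's own difference changes by 0.5 kcal/mol between the two settings, outside the rule's 0.4 kcal/mol; the cyclopropyl member stays the lower member, in electronic energy and in the zero-point-corrected energy.

How often such an estimate holds was counted on some computed cases of the class; for further cases it may hold less often.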